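`C/[CH:5]=[CH:4]/[CH:6]=[CH:3]/C.FC[CH:7]=[O:2]`

C5-C7 and C3-O2 are the two new bonds in `C/[CH:5]=[CH:4]/[CH:6]=[CH:3]/C.FC[CH:7]=[O:2]>>C[C@@H:5]1[CH:4]=[CH:6][C@H:3](C)[O:2][C@@H:7]1CF`. Nothing comes apart outright: every pair of atoms bonded in the starting molecules stays bonded in the product. What changes besides is bond type. C5-C4 drops to a single bond, C6-C3 drops to a single bond, C7-O2 drops to a single bond, and C4-C6 rises to a double bond. Worth keeping that list by label, for my own sake.

Now the two partners, atom by atom. The diene `C/[CH:5]=[CH:4]/[CH:6]=[CH:3]/C` is a chain of four carbons, C5, C4, C6 and C3, with a methyl group on each end, on C5 and on C3. The aldehyde `FC[CH:7]=[O:2]` brings C7 and O2, with a fluoromethyl group on C7. Reading the labels, C5 goes to the carbon end of the carbonyl and C3 to the oxygen end. Closing those two links gives a ring of six atoms, C5, C4, C6, C3, O2 and C7: five carbons and one oxygen, with the ring double bond between C4 and C6.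

The fork is about something other than connectivity. Both paths make the same two bonds between the same atoms, and they go by different names: endo, ending at `C[C@@H:5]1[CH:4]=[CH:6][C@H:3](C)[O:2][C@@H:7]1CF`, and exo, ending at `C[C@H:5]1[CH:4]=[CH:6][C@@H:3](C)[O:2][C@@H:7]1CF`. Written in the same atom order, the two labelled products differ in their stereo marks at C5 and C3 and carry the same mark at C7.

Open questions for these notes. Where along its path does each transition state stand? How high is the barrier on each path? Which path has the lower barrier, and by what gap? Do the two transition states differ in the progress of the new bonds or in the charges on the reacting atoms? And how do the two products compare in energy?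

The endo path brings C5 to C7 and C3 to O2, and at its transition state the reacting atoms form a ring of six atoms, with the endo shape. The exo path brings the same atoms to the same partners, and its transition state also has a ring of six reacting atoms, with the exo shape.

Vocabulary for talking about progress: by bond order is meant the Wiberg bond order in the IAO basis, by charge the IAO charge, at B3LYP-D3(BJ)/def2-SVP. On position along the path, the transition state is central in both paths.

Now the energies. The setting, unless another is named: electronic energy, ωB97M-V/def2-TZVP//B3LYP-D3(BJ)/def2-SVP, the gas phase, with a barrier measured from the separated molecules. For the two barriers, from the exo path to the endo path the barrier in electronic energy above the separated molecules at ωB97M-V/def2-TZVP//B3LYP-D3(BJ)/def2-SVP in the gas phase goes down by 3.4 kcal/mol, from 23.3 kcal/mol to 19.9 kcal/mol. The computed verdict: the endo path is favoured over the exo path, of the paths computed.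

What sets the two transition states apart? The place to look is the two new bonds and the four atoms that carry them, C5, C3, C7 and O2. Side by side, the two paths are about the same in the mean share of their change in bond order that the two forming bonds have made, the charge on C5, the charge on C3, the charge on C7, the charge on O2 and the synchronicity, all at the transition state.

Now the two products: the reaction energy in electronic energy between the separate, relaxed molecules of the two sides at ωB97M-V/def2-TZVP//B3LYP-D3(BJ)/def2-SVP in the gas phase on the endo path, -29.8 kcal/mol, is lower than that on the exo path, -28.1 kcal/mol.

Last, the geometry's own level: the barrier in electronic energy above the separated molecules at B3LYP-D3(BJ)/def2-SVP in the gas phase on the exo path, 16.6 kcal/mol, is higher than that on the endo path, 14.0 kcal/mol.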